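`C[CH2:7][S:9][S@:1](Cc1ccccc1)=[O:4]`

Start with the bonds that have to be made and broken: H7-O4 has to form, while H7-C7 and S9-S1 have to break. Write the reaction out so that you have it in front of you: `C[CH2:7][S:9][S@:1](Cc1ccccc1)=[O:4]>>C[CH:7]=[S:9].c1ccc(C[S:1][OH:4])cc1`. The step drawn here, read from left to right, is a syn elimination of a thiosulfinate over five centres, giving a thiocarbonyl compound and a sulfenic acid.

Now read the left side with me. C7 is the carbon of the ethyl group that carries H7, and it is bonded to S9. S9 in turn is bonded to S1, and S1 carries O4 and the benzyl group. What do you find on the right? C7 and S9 stay joined, and C7-S9 rises to a double bond. The former H7 now sits on O4, S1 keeps the benzyl group, and S1-O4 drops to a single bond. At the transition state the reacting atoms H7, C7, S9, S1 and O4 form a ring of five atoms. Follow that ring round with your finger: H7 to C7, C7 to S9, S9 to S1, S1 to O4, and O4 back to H7. You have two things to find out as we go: where the transition state lies, and whether the carbon-hydrogen and oxygen-hydrogen bonds change in concert or in turn.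

Energies come in now, so take the convention along: unless something else is named, an energy here is an electronic energy at B3LYP-D3(BJ)/def2-SVP in the gas phase and a barrier is counted from the minimum at the reactant end of the path. One more convention: the bond orders are of Wiberg's kind, in the IAO basis.

Put your eye on H7-O4, H7-C7 and S9-S1. Once 25% of the stretch of the path in which the bonds change lies behind, the electronic energy at B3LYP-D3(BJ)/def2-SVP in the gas phase has come to 10.6 kcal/mol above the minimum at the reactant end of the path; H7-O4 measures 1.60 Å (bond order 0.15), H7-C7 measures 1.13 Å (0.78), S9-S1 measures 2.53 Å (0.60).

Where does the transition state lie? The transition state lies at 41% of the stretch of the path in which the bonds change. How high is it? The calculation gives a barrier that comes to 18.1 kcal/mol in electronic energy above the minimum at the reactant end of the path at B3LYP-D3(BJ)/def2-SVP in the gas phase. Beside it you have a barrier that comes to 29.8 kcal/mol in electronic energy above the minimum at the reactant end of the path at ωB97M-V/def2-TZVP//B3LYP-D3(BJ)/def2-SVP in the gas phase.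

Do H7-C7 and H7-O4 change together or one after the other? Along the path H7-C7 and H7-O4 change together.

Now take H7-O4, H7-C7 and S9-S1 once again, on the other side of the transition state. Once 99% of the stretch of the path in which the bonds change lies behind, the electronic energy at B3LYP-D3(BJ)/def2-SVP in the gas phase has come to 10.3 kcal/mol above the minimum at the reactant end of the path; H7-O4 measures 0.99 Å (bond order 0.81), H7-C7 measures 2.08 Å (0.05), S9-S1 measures 2.98 Å (0.11). For the step as a whole, you get a reaction energy that comes to 9.0 kcal/mol in electronic energy between the minima at the two ends of the path at B3LYP-D3(BJ)/def2-SVP in the gas phase. Oxidised sulfur needs a larger basis than def2-SVP. This step's reaction energy is better taken from ωB97M-V/def2-TZVP, which on the same geometries gives +16.4 kcal/mol.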